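Take nothing on trust and begin with what is drawn: `FC(F)[CH2:1][OH:5].C[C:9](C)=[N:6]c1cc(F)cc(F)c1>>FC(F)[CH:1]=[O:5].C[CH:9](C)[NH:6]c1cc(F)cc(F)c1`. C1 carries a difluoromethyl group, the hydroxyl oxygen O5 and two hydrogens, one of them H1. O5 holds H5. In the imine, C9 carries two methyl groups and is double-bonded to N6, and N6 carries a difluorophenyl ring. As drawn, from left to right, this step is an uncatalysed transfer of two hydrogens from an alcohol to an imine. H1-C9 and H5-N6 form, H1-C1 and O5-H5 break, C1-O5 rises to a double bond and C9-N6 drops to a single bond.

The forecaster reasoned that nothing external would assist, so the two partners would bear the whole cost. It thought that the difluoromethyl group would make the release of hydride from C1 harder and would raise the barrier. The forecaster argued that the proton on O5 should move first and that the charge built up should then drive the hydride. A path in two recognizable stages should follow from that. Since hydride transfer should be the hard part and the step should be somewhat endothermic, the transition state should be late. The forecaster expected H1-C1 and H1-C9 to change in concert.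

Fix the terms first: unless something else is named, an energy here is an electronic energy at B3LYP-D3(BJ)/def2-SVP in the gas phase and a barrier is counted from the complex of the two partners. The same care goes to the bonds: the charges are IAO charges and the bond orders are of Wiberg's kind, in the IAO basis.

Where does the transition state lie? The transition state is reached at 39% of the stretch of the path in which the bonds change. And how far have H1 and H5 travelled from C1 and O5 at that point? Once 39% of the stretch of the path in which the bonds change lies behind, the electronic energy at B3LYP-D3(BJ)/def2-SVP in the gas phase has come to 31.2 kcal/mol above the complex of the two partners; H1-C9 measures 1.51 Å (bond order 0.31), H5-N6 measures 1.08 Å (0.70), H1-C1 measures 1.26 Å (0.58), O5-H5 measures 1.54 Å (0.19).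

How high is the climb? The calculation finds a barrier that comes to 38.6 kcal/mol in electronic energy above the complex of the two partners at ωB97M-V/def2-TZVP//B3LYP-D3(BJ)/def2-SVP in the gas phase. Beside it stands a barrier that comes to 31.2 kcal/mol in electronic energy above the complex of the two partners at B3LYP-D3(BJ)/def2-SVP in the gas phase. The blind forecast of 37.0 kcal/mol for the barrier in electronic energy above the complex of the two partners at B3LYP-D3(BJ)/def2-SVP in the gas phase lies 5.8 kcal/mol over the calculated value. The position of the transition state: the blind forecast that the transition state would be late does not hold: at the transition state the four forming and breaking bonds stand, on average, at 56% of their change in bond order; under 40% counts as early and over 60% as late, so it is central; the per cent of the stretch measures something else, the place on the way.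

What of the two bonds around H5, O5-H5 and H5-N6: does either outrun the other? Along the path O5-H5 and H5-N6 change together. Does H1-C1 trail H5-N6? Along the path H1-C1 lags behind H5-N6. For the two bonds around H1, H1-C1 and H1-C9, the blind forecast that the two bonds would change together along the path is left without a verdict here. How many stages does the whole path run through? The forecast that the path would run in two stages does not hold: the path runs in one stage.

What remains of H1-C1 and O5-H5 further down the path? Once 76% of the stretch of the path in which the bonds change lies behind, the electronic energy at B3LYP-D3(BJ)/def2-SVP in the gas phase has come to 19.8 kcal/mol above the complex of the two partners; H1-C9 measures 1.13 Å (bond order 0.80), H5-N6 measures 1.02 Å (0.86), H1-C1 measures 1.73 Å (0.11), O5-H5 measures 1.90 Å (0.04). From the point at 76% of that stretch the energy has 6.8 kcal/mol yet to fall to the minimum at the product end of the path. The path as a whole carries a 13.0 kcal/mol reaction energy in electronic energy between the minima at the two ends of the path at B3LYP-D3(BJ)/def2-SVP in the gas phase.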